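`N#CC/[CH:8]=[CH:1]/[CH2:7][O:6][CH:2]=[CH2:5]`

Both reactants are vinyl ethers built on the same plan: O6 carries the vinyl unit of C2 and C5 on one side and the chain C7, C1, C8 on the other, with a double bond between C1 and C8. The cyanomethyl member is `[CH2:5]=[CH:2][O:6][CH2:7]/[CH:1]=[CH:8]/CC#N` and the 2-chlorophenyl member is `[CH2:5]=[CH:2][O:6][CH2:7]/[CH:1]=[CH:8]/c1ccccc1Cl`. The one group that differs sits on C8, an atom that gains a bond in the step: a methylene bearing a cyano group in the first, a benzene ring with chlorine ortho to the point of attachment in the second. In the labelled reaction of the cyanomethyl member, `N#CC/[CH:8]=[CH:1]/[CH2:7][O:6][CH:2]=[CH2:5]>>N#CC[C@@H:8]([CH2:5][CH:2]=[O:6])[CH:1]=[CH2:7]`, the new bond C5-C8 forms and O6-C7 breaks. In the same step C2-O6 and C7-C1 rise to double bonds, while C5-C2 and C1-C8 drop to single bonds. The reacting atoms form a ring of six atoms at the transition state, a chair in both members.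

From the structures alone, the forecaster reasoned that the 2-chlorophenyl ring would be conjugated with the C1-C8 double bond in the reactant. That conjugation should stabilize the reactant, and it should be largely lost as C8 turned tetrahedral on the way to the transition state. The cyanomethyl group was expected to interact only weakly with the reacting atoms, since one saturated carbon would separate its cyano group from the double bond. The forecaster judged that the stabilization given up by the aryl member would outweigh any help to its transition state. The forecaster concluded that the cyanomethyl member would have the lower barrier, and it also guessed the size of the gap.

The level is ωB97M-V/def2-TZVP//B3LYP-D3(BJ)/def2-SVP in the gas phase and the energies are given in electronic energy, unless something else is named; a barrier is counted from the reactant at its lowest located minimum. The blind forecast that the cyanomethyl member would have the lower barrier does not hold: the barrier in electronic energy above the reactant at its lowest located minimum at ωB97M-V/def2-TZVP//B3LYP-D3(BJ)/def2-SVP in the gas phase for the 2-chlorophenyl member, 32.8 kcal/mol, is lower than that for the cyanomethyl member, 34.5 kcal/mol. Between the two members, the barrier in electronic energy above the reactant at its lowest located minimum at ωB97M-V/def2-TZVP//B3LYP-D3(BJ)/def2-SVP in the gas phase of the 2-chlorophenyl member lies 1.7 kcal/mol below that of the cyanomethyl member. The blind forecast of 1.5 kcal/mol for the gap by which the cyanomethyl member would lie below the other, both barriers taken in electronic energy above the reactant at its lowest located minimum at ωB97M-V/def2-TZVP//B3LYP-D3(BJ)/def2-SVP in the gas phase, came out 3.2 kcal/mol too large.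

Charges are IAO charges and bond orders are Wiberg bond orders in the IAO basis, at B3LYP-D3(BJ)/def2-SVP. The group stands on C8, one end of the forming bond C5-C8. At the optimised saddle point, C5-C8 at the transition state of the cyanomethyl member, 2.34 Å, is shorter than that bond at the transition state of the 2-chlorophenyl member, 2.39 Å. The breaking bond O6-C7 lies at the other end of the chain C8, C1, C7. For that bond, O6-C7 at the transition state of the cyanomethyl member, 1.93 Å, is shorter than that bond at the transition state of the 2-chlorophenyl member, 1.99 Å. Taking each structure by itself, at the transition state of the cyanomethyl member, C5-C8 is less advanced than O6-C7, and O6-C7 is further along than C5-C8 at the transition state of the 2-chlorophenyl member. The transition state is central in both members. Across the reacting atoms, the two members are about the same in the charge on C5, the charge on O6, the charge on C7 and the charge on C8, all at the transition state. Where the step ends, the reaction energy in electronic energy between the separate, relaxed molecules of the two sides at ωB97M-V/def2-TZVP//B3LYP-D3(BJ)/def2-SVP in the gas phase for the 2-chlorophenyl member, -15.0 kcal/mol, is higher than that for the cyanomethyl member, -18.1 kcal/mol. For a second reading of the two barriers, the barrier in electronic energy above the reactant at its lowest located minimum at B3LYP-D3(BJ)/def2-SVP in the gas phase for the cyanomethyl member, 29.4 kcal/mol, is higher than that for the 2-chlorophenyl member, 27.0 kcal/mol.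

Does the O6-C7 distance at the transition state go along with the barrier here?

In this pair the lower barrier in electronic energy above the reactant at its lowest located minimum at ωB97M-V/def2-TZVP//B3LYP-D3(BJ)/def2-SVP in the gas phase goes with the longer O6-C7 distance at the transition state.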